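How far along its path does the saddle point of the step below lie, and where does that place stand among the steps of its class?

The answer begins at the reactant end of the path, before any bond has started to change, with one molecule and the two that it becomes: `CO[C:6]1=[CH:1][C@H:2]2[C:3](=O)[O:5][C@@H:7]1[C:9](Br)=[C:11]2C>>CO[c:6]1[cH:1][cH:2][c:11](C)[c:9](Br)[cH:7]1.O=[C:3]=[O:5]`. The step drawn here, read from left to right, is a retro-Diels-Alder loss of carbon dioxide from the bicyclic adduct of a 2-pyrone and an alkyne.

The reactant, `CO[C:6]1=[CH:1][C@H:2]2[C:3](=O)[O:5][C@@H:7]1[C:9](Br)=[C:11]2C`, has two bridgehead carbons, C2 and C7, each bearing one hydrogen. Three bridges of two atoms each join them. One bridge is C1 and C6, joined by a double bond. A second is C11 and C9, also joined by a double bond. The third is the lactone link of C3 and O5: C3 carries the carbonyl oxygen and is bonded to C2, while O5 is bonded to C7. Any two of the bridges close a six-membered ring with C2 and C7.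

The substituents all stand on the two carbon bridges. C6 bears the methoxy group and is bonded to C7, while C1 bears a hydrogen and is bonded to C2. C9 bears the bromine and is bonded to C7, while C11 bears the methyl group and is bonded to C2. So C7, the bridgehead that holds O5, has the carbons with the methoxy group and the bromine as its neighbours. C2, the bridgehead that holds C3, has the carbon with the hydrogen and the carbon with the methyl group as its neighbours.

Two bonds break in this step: C2-C3, between a bridgehead and the carbonyl carbon, and C7-O5, between the other bridgehead and the lactone oxygen. The drawing has no bond that forms. The bridge of C3 and O5 leaves as `O=[C:3]=[O:5]`, and the O5-C3 bond rises to a double bond. The six carbons that remain make up the benzene ring of `CO[c:6]1[cH:1][cH:2][c:11](C)[c:9](Br)[cH:7]1`, which runs C6, C1, C2, C11, C9, C7 and back to C6. The methoxy group stays on C6, the bromine on C9 and the methyl group on C11, and C1, C2 and C7 each carry a hydrogen. C9 and C11 are neighbours in this ring, so the bromine and the methyl group stand side by side. C7 lies between the carbons that bear the methoxy group and the bromine.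

Counted from the minimum at the reactant end of the path, the energies are electronic, at B3LYP-D3(BJ)/def2-SVP in the gas phase; how far a bond has come is measured by the share made of its change in Wiberg bond order from end to end of the path. The barrier comes to 17.7 kcal/mol, the reaction energy to -49.4 kcal/mol. The saddle point has C2-C3 at 1.73 Å (bond order 0.67) and C7-O5 at 1.95 Å (bond order 0.44). At the saddle point the two breaking bonds have come 40% of their way on the mean; its class, 372 steps computed alike, has a median of 39%, with eight of ten from 36% to 41%: this step lies at the upper edge of that span, within a point of its end. These steps split at their median reaction energy, -53.4 kcal/mol: the more downhill half has its saddle points at a median of 39%, the other half at 39%: within a point of each other: in this class the two halves do not part; this step is of the less downhill half. Beside two other classes computed alike, from the most downhill on, each with its median reaction energy and the median of how far the bonds have come at its saddle points: this step's own class, 372 steps: -53.4 kcal/mol, 39%; 37 steps of the kind a [2+2] cycloaddition of two ketenes to a cyclobutane-1,3-dione: -27.5 kcal/mol, 39%; 220 steps of the kind an ester pyrolysis (syn elimination of an acid from a carboxylic or carbonic ester): +8.8 kcal/mol, 53%. Over the steps of this step's class the bond in C2-C3's place is the further along at the saddle point in 0 of every 100, the one in C7-O5's place in 83; in 17 the two are level or no call can be made; in this step C7-O5 is the further along. Eight of ten or more of the steps of this step's class keep within 3 points of its median; allow for as much on a next step of the class.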